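The reactant `CC[C:7](=[O:3])/[CH:9]=[C:6](/C)[O:2][C:1](=O)OC(C)C` carries an ethyl group on the carbonyl carbon C7 and a methyl group on the enol carbon C6, and the product `CC/[C:7]([O:3][C:1](=O)OC(C)C)=[CH:9]/[C:6](C)=[O:2]` carries the same two groups on the same two carbons. The step drawn here, read from left to right, is a 1,5-shift of an acyl group between the two oxygens of an enol ester of a 1,3-dicarbonyl compound.

C9 stands between C7 and C6 and bears one hydrogen; in the reactant it is joined to C6 by a double bond and to C7 by a single bond. C7 holds O3 as its carbonyl oxygen. C6 holds O2 by a single bond, and O2 links C6 to C1. C1 is the carbon of the acyl group, here an isopropoxycarbonyl group: it bears a doubly bonded oxygen and the oxygen of the isopropoxy group, and these two oxygens are outside the list of reacting atoms. The five atoms O3, C7, C9, C6 and O2 make up the chain along which the bonds change, and C1 is attached to one end of this chain in the reactant and to the other end in the product. Reactant and product are isomers, and both are neutral molecules.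

One bond forms and one breaks: O3-C1 forms and O2-C1 breaks. Four further bonds change within the chain. C7-C9 rises to a double bond, and C6-O2 rises to a double bond. O3-C7 drops to a single bond, and C9-C6 drops to a single bond. In the product, O3 carries the isopropoxycarbonyl group on C7, beside the ethyl group, and C6 is now the carbonyl carbon, beside the methyl group.

B3LYP-D3(BJ)/def2-SVP, gas phase, for energies, geometries and harmonic frequencies alike; in this class one molecule passes through the saddle point, and both barriers count from the reactant at its lowest located minimum. Added here is the change in zero-point energy, the energy that a molecule's vibrations keep even at absolute zero. A correction of -0.8 kcal/mol leads from 18.0 kcal/mol in electronic energy to 17.2 kcal/mol with zero-point energy. 213 reactions counted for the class: a median correction of -0.5 kcal/mol, four in five between -0.9 kcal/mol and -0.3 kcal/mol. A margin of 0.4 kcal/mol around the electronic barrier less 0.5 kcal/mol took in at least four in five of these reactions: keep it for a further reaction. 18.0 kcal/mol less 0.5 kcal/mol leaves 17.5 kcal/mol; computed: 17.2 kcal/mol; the gap, 0.3 kcal/mol, lies inside the margin.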